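The starting molecule is a four-membered ring that holds a ketone and a carbon-carbon double bond. Its labelled structure is `O=[C:4]1[CH:3]=[CH:8][C@:7]1(F)c1ccncc1`. The carbonyl carbon is C4. On one side of it stands C3, a ring carbon with one hydrogen, doubly bonded to C8, which also carries one hydrogen. On the other side of C4 stands C7, the one saturated ring carbon, and C7 closes the ring through its single bond to C8. Two different groups sit on C7: a fluorine atom and a pyridine ring, whose nitrogen lies opposite the point of attachment.

Opening the ring means that C4-C7 breaks. In the same step, C4-C3 rises to a double bond, C8-C7 rises to a double bond, and C3-C8 drops to a single bond. The oxygen stays on C4, and in the product C4 stands between the oxygen and C3 as the central carbon of a ketene. The reaction, as drawn for one of the two geometries, is `O=[C:4]1[CH:3]=[CH:8][C@:7]1(F)c1ccncc1>>O=[C:4]=[CH:3]/[CH:8]=[C:7](/F)c1ccncc1`.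

The fork lies at the C8-C7 double bond of the product. Fluorine and the pyridine ring can take either of two positions there, giving the E-alkene `O=[C:4]=[CH:3]/[CH:8]=[C:7](/F)c1ccncc1` or the Z-alkene `O=[C:4]=[CH:3]/[CH:8]=[C:7](\F)c1ccncc1`. The list of changing bonds is the same on both paths, and the paths go by the names of these two alkenes. How far has C4-C7 stretched at each transition state? How high is each barrier? What, if anything, separates the two saddle points?

For the description of the bonds, the bond orders are of Wiberg's kind, in the IAO basis, at B3LYP-D3(BJ)/def2-SVP. On the first question, the optimised saddle point of the E-alkene path has a C4-C7 distance of 2.13 Å at the E-alkene transition state. The saddle point of the Z-alkene path has a C4-C7 distance of 2.15 Å at the Z-alkene transition state.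

Now the energies of these two structures. Here barriers are counted from the reactant at its lowest located minimum; unless something else is named they are given in electronic energy, in the gas phase, at ωB97M-V/def2-TZVP//B3LYP-D3(BJ)/def2-SVP. In the calculation, going from the E-alkene path to the Z-alkene path raises the barrier in electronic energy above the reactant at its lowest located minimum at ωB97M-V/def2-TZVP//B3LYP-D3(BJ)/def2-SVP in the gas phase by 6.9 kcal/mol, from 25.9 kcal/mol to 32.8 kcal/mol. The E-alkene path is favoured over the Z-alkene path, of the paths computed.

What sets the two transition states apart? The breaking ring bond is the place to start: C4-C7 at the E-alkene transition state, 2.13 Å, and that bond at the Z-alkene transition state, 2.15 Å, are about the same. And where do the two saddle points stand along their paths? The transition state is late in both paths.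

The two ends of the paths come next, with the two alkenes each compared against the ring. The reaction energy in electronic energy between the separate, relaxed molecules of the two sides at ωB97M-V/def2-TZVP//B3LYP-D3(BJ)/def2-SVP in the gas phase on the E-alkene path, -4.2 kcal/mol, is higher than that on the Z-alkene path, -7.7 kcal/mol.

One further question concerns the method: what do the two barriers look like with the energies taken from the geometry optimisation itself? The barrier in electronic energy above the reactant at its lowest located minimum at B3LYP-D3(BJ)/def2-SVP in the gas phase on the E-alkene path, 21.1 kcal/mol, is lower than that on the Z-alkene path, 27.2 kcal/mol.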